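The ring in `C[SiH:4](C)[C@@H:5]1[CH:8]=[CH:3][CH:9]=[C:7]1c1ccco1` is a cyclopentadiene with two substituents on neighbouring carbons. The dimethylsilyl group sits on C5, the one saturated ring carbon, which also keeps one hydrogen. The furyl ring sits on C7, a ring neighbour of C5 and one end of the C7-C9 double bond. The other ring neighbour of C5 is C8, a bare methine carbon and one end of the C3-C8 double bond. The two ring double bonds are joined through C3-C9, drawn as a single bond. Silicon has these two ring neighbours to move to, and the fork lies there.

Path 2, `C[SiH:4](C)[C@@H:5]1[CH:8]=[CH:3][CH:9]=[C:7]1c1ccco1>>C[SiH:4](C)[C@:7]1(c2ccco2)[CH:5]=[CH:8][CH:3]=[CH:9]1`, takes silicon to C7. The Si4-C7 bond forms and the Si4-C5 bond breaks. C5-C8 and C9-C3 rise to double bonds, while C7-C9 and C3-C8 drop to single bonds. In the drawn product `C[SiH:4](C)[C:7]1(c2ccco2)[CH:5]=[CH:8][CH:3]=[CH:9]1`, C7 is saturated and bears both the silicon and the furyl ring. Path 1, `C[SiH:4](C)[C@H:5]1[CH:8]=[CH:3][CH:9]=[C:7]1c1ccco1>>C[SiH:4](C)[C@@H:8]1[CH:5]=[C:7](c2ccco2)[CH:9]=[CH:3]1`, takes silicon to C8. Here the Si4-C8 bond forms and the Si4-C5 bond breaks. C5-C7 and C3-C9 rise to double bonds, while C8-C3 and C9-C7 drop to single bonds. In the drawn product `C[SiH:4](C)[C@H:8]1[CH:3]=[CH:9][C:7](c2ccco2)=[CH:5]1`, C8 bears the silicon and one hydrogen, and the furyl ring stays on the doubly bonded C7. Each path thus forms one bond to silicon and breaks one bond to silicon, and four ring bonds change their order. The reactants drawn for the two paths are mirror images, but either enantiomer can take either path.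

From the structures one would expect the receiving carbon to matter in two ways. In path 2 the silicon would have to approach a carbon that already carries the furyl ring. The new centre at C7 would be a fully substituted carbon bearing silicon and the furyl ring. The forecaster reasoned that the new bond would form there against a repulsion that path 1 would not face. The forecaster argued that the furyl ring would stay conjugated with the diene in the product of path 1 but would be cut off from it in the product of path 2. Some of that loss should already be felt at the transition state of path 2, with C7 starting to pyramidalise. The product of path 2 should be the less stable one, and its barrier should be pulled up by that. The forecaster expected that path 1 would have the lower barrier.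

Energies are given in electronic energy at ωB97M-V/def2-TZVP//B3LYP-D3(BJ)/def2-SVP in the gas phase, unless something else is named, and a barrier is counted from the reactant at its lowest located minimum. The blind forecast that path 1 would have the lower barrier does not hold: the barrier in electronic energy above the reactant at its lowest located minimum at ωB97M-V/def2-TZVP//B3LYP-D3(BJ)/def2-SVP in the gas phase on path 2, 14.8 kcal/mol, and that on path 1, 13.8 kcal/mol, are about the same.

Next come the two saddle points. By bond order is meant the Wiberg bond order in the IAO basis, by charge the IAO charge, at B3LYP-D3(BJ)/def2-SVP. The optimised structure on the way to C7 has lengths of 2.21 Å for Si4-C7 and 2.23 Å for Si4-C5 at the transition state of path 2. Si4-C5 and Si4-C7 are about equally far along at the transition state of path 2. The optimised structure on the way to C8 has lengths of 2.17 Å for Si4-C8 and 2.19 Å for Si4-C5 at the transition state of path 1. At the transition state of path 1, Si4-C5 and Si4-C8 are about equally far along.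

With both saddle points in view, the barriers can be set beside each other: the barrier in electronic energy above the reactant at its lowest located minimum at ωB97M-V/def2-TZVP//B3LYP-D3(BJ)/def2-SVP in the gas phase of path 1 and that of path 2 lie 0.9 kcal/mol apart, which counts as about the same. Path 1 and path 2 lie too close to name a winner.

What then sets the two transition states apart? For the bond that both paths break, Si4-C5 at the transition state of path 1, 2.19 Å, is shorter than that bond at the transition state of path 2, 2.23 Å. Along the reaction coordinate, the transition state is central in both paths. As for the atoms that both paths share, the two paths are about the same in the charge on Si4 and the charge on C5, all at the transition state.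

Between reactant and product the two paths differ as well: the reaction energy in electronic energy between the separate, relaxed molecules of the two sides at ωB97M-V/def2-TZVP//B3LYP-D3(BJ)/def2-SVP in the gas phase on path 1, 1.7 kcal/mol, is lower than that on path 2, 5.5 kcal/mol. Turning back to the barriers, the barrier in electronic energy above the reactant at its lowest located minimum at B3LYP-D3(BJ)/def2-SVP in the gas phase on path 1, 15.9 kcal/mol, is lower than that on path 2, 17.5 kcal/mol.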